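`[CH:7]#[N+:3][NH-:8].CC(=O)c1ccc([C:1]#[CH:6])cc1>>CC(=O)c1ccc(-[c:1]2[cH:7][n:3][nH:8][cH:6]2)cc1`

`[CH:7]#[N+:3][NH-:8].c1coc([C:1]#[CH:6])n1>>c1coc(-[c:1]2[cH:7][n:3][nH:8][cH:6]2)n1`

The two reactions shown share their class: either one, taken from left to right as drawn, is a 1,3-dipolar cycloaddition of a nitrile imine to an alkyne.

The single change between the two structures is the group on C1, which is 4-acetylphenyl in the 4-acetylphenyl member and oxazol-2-yl in the oxazol-2-yl member. On the left-hand side of each reaction stand two molecules. One, in both members, is an open chain of three heavy atoms in which C7 is triply bonded to N3, N3 bears a formal positive charge, and N8 bears a formal negative charge and a hydrogen. The other is the alkyne, with C1 triply bonded to C6 and a hydrogen on C6. On the right-hand side stands one molecule, with a pyrazole ring of five atoms running C1, C7, N3, N8, C6. Two bonds form, C7-C1 and N8-C6. No pair of atoms bonded on the left-hand side is parted on the right-hand side; C7-N3 and C1-C6 are ring bonds there, and the formal charges are gone. The changed group sits directly on C1 on each side, an atom whose bonds change: on the alkyne carbon at the left, on the ring carbon between C7 and C6 at the right. In the 4-acetylphenyl member the acetyl group stands further off, at the benzene ring position opposite the bond to C1.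

A difference of 1.0 kcal/mol or less is too close to call; above that, the lower reaction energy is the more negative or less positive one; reactants and products keep their gas-phase structures, and the solvent model is applied to these in a single-point calculation; only the medium changes; the reaction energies stay electronic and at B3LYP-D3(BJ)/def2-SVP; right-hand side less left-hand side, taken between the separate, relaxed molecules of the two sides: that is either member's reaction energy.

The reaction energies in the gas phase are -109.9 kcal/mol (the 4-acetylphenyl member) and -115.3 kcal/mol (the oxazol-2-yl member), so that the oxazol-2-yl member lies 5.4 kcal/mol lower.

For the reaction energy in a conductor-like polarizable continuum model of acetonitrile the calculation returns -109.8 kcal/mol for the 4-acetylphenyl member and -114.0 kcal/mol for the oxazol-2-yl member, so that the oxazol-2-yl member lies 4.2 kcal/mol lower.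

On paper, the oxazol-2-yl member's reaction forwards and the 4-acetylphenyl member's backwards add up to an exchange, whose energy is the oxazol-2-yl member's reaction energy less the 4-acetylphenyl member's.

The step from the gas phase to the conductor-like model of acetonitrile changes the reaction energy of the 4-acetylphenyl member by +0.1 kcal/mol and that of the oxazol-2-yl member by +1.3 kcal/mol; the difference between the two changes by 1.2 kcal/mol, from -5.4 kcal/mol to -4.2 kcal/mol.

For this class the count runs over 190 pairs, which draw on 199 reactions: this change of medium shifts a reaction energy by 1.4 kcal/mol and the difference within a pair by 0.6 kcal/mol, median sizes; in eight pairs out of ten the difference changes by at most 1.3 kcal/mol; ranking is possible in the gas phase for 136 pairs: in the conductor-like model of acetonitrile the ranking comes out the same in 119, opposite in none, too close to call in 17; this pair is one of the pairs counted for the class.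

If a further pair from the class is to be judged, the difference in the gas phase serves as the estimate in the conductor-like model of acetonitrile, to within 1.3 kcal/mol eight times out of ten; in 119 of the 136 ranked pairs the lower member stays the same; a difference changes by 0.6 kcal/mol in the median, a reaction energy on its own shifts by 1.4 kcal/mol: at least twice as much; whether the continuum model is right in itself, these counts do not say.

This pair's own difference changes by 1.2 kcal/mol between the two settings, within the rule's 1.3 kcal/mol; and the oxazol-2-yl member keeps the lower reaction energy from the gas phase to the conductor-like model of acetonitrile.

How often such an estimate holds was counted on some computed cases of the class; for further cases it may hold less often.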